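Student: In this step, `CCC[NH2+:11][C@:4](OC)(C1=C(S[C@@H]2CC[S@+]([O-])C2)S[C@@H]2[C@@H]([C@@H](C)O)C(=O)N12)[O-:10].c1cc[nH:1][c:3](=[O:9])c1>>CCC[NH:11][C@:4](OC)(C1=C(S[C@@H]2CC[S@+]([O-])C2)S[C@@H]2[C@@H]([C@@H](C)O)C(=O)N12)[OH:10].c1cc[n:1][c:3]([OH:9])c1`, which bonds change, and what does the calculation find at the saddle point?

Tutor: Take the bonds one at a time. O10-H1 and H11-O9 form, and N11-H11 and N1-H1 break. Now look at the atoms around them. C4 carries O10, N11, a methoxy group and a ring carbon. That ring has five members and shares a bond with a four-membered ring. O10 bears a formal negative charge. N11 bears a formal positive charge, a propyl chain, H11 and a second hydrogen. In the pyridone, H1 is bonded to the ring atom N1, and N1 is bonded to C3, which carries O9 as a carbonyl oxygen. On the product side the former H11 is bonded to O9 and the former H1 to O10, O9-C3 is drawn as a single bond, and both formal charges are gone. The step is a proton relay via 2-pyridone which converts a zwitterionic tetrahedral adduct into the neutral form.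

Two hydrogens are in play, each between a nitrogen and an oxygen. What are the lengths on either side of the step? The calculation places N11-H11 at 1.05 Å at the reactant end and N1-H1 at 1.05 Å in the path's first minimum. For the new bonds it has O10-H1 at 0.99 Å at the product end and H11-O9 at 1.00 Å at the path's product end.

Now the saddle point. Which of the two new bonds is the shorter there, and which of the two breaking bonds? O10-H1 at the saddle point, 1.18 Å, is shorter than H11-O9, 1.41 Å. N11-H11 in the transition structure, 1.13 Å, is shorter than N1-H1, 1.31 Å.

Bond orders give a second view of the same structure. Here the bond orders are of Wiberg's kind, taken from GFN2-xTB. What are the values for the two new bonds? The transition state has O10-H1 with a bond order of 0.47 at the transition state and H11-O9 with a bond order of 0.24. And for the two breaking bonds? It has N11-H11 with a bond order of 0.65 and N1-H1 with a bond order of 0.41. Does the change reach past the hydrogens, to the heavy atoms beside them? The computed orders include C4-O10 with a bond order of 1.12, C4-N11 with a bond order of 0.81 and O9-C3 with a bond order of 1.36.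

What does all this cost, and where does the step end? Now the energies: values are gas-phase free energy (Grimme's treatment of low modes, at 298 K and 1 atm), measured from the starting minimum, where nothing else is named; in that minimum the molecules form one complex. A neural network potential named OrbMol v2 provided both geometries and energies. The calculation gives the step a 1.5 kcal/mol barrier. The step closes with a reaction energy of -4.5 kcal/mol between the minima at either end, with the products together as one complex. The path started from one starting conformer. The potential aims to copy ωB97M-V with def2-TZVPD. One shift fitted to DFT on steps of this kind lowered the energy of the saddle point by three tenths of a kcal/mol.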